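`CO/[CH:4]=[CH:8]/[CH:6]=[CH2:2].O=C1C=CC(=O)[CH:3]=[C:1]1Br`

Two new carbon-carbon bonds have to be made: C2-C1 and C4-C3 form, and nothing is cut outright. The remaining changes are shifts of bond order. In the open chain of `[CH2:2]=[CH:6]/[CH:8]=[CH:4]/OC`, C2-C6 drops to a single bond and C8-C4 drops to a single bond, while C6-C8 rises to a double bond. In the ring of `O=C1C=CC(=O)[C:1](Br)=[CH:3]1`, C1-C3 drops to a single bond. As drawn, from left to right, this step is a Diels-Alder reaction.

The chain has four carbons, with a methoxy group on C4 and a methylene end at C2. Its partner is a six-membered ring with two carbonyl groups and a bromine on C1. In the product `CO[C@H:4]1[CH:8]=[CH:6][CH2:2][C@:1]2(Br)C(=O)C=CC(=O)[C@H:3]12`, the atoms C1, C2, C6, C8, C4 and C3 make up a new six-membered ring, fused to the old one along C1-C3, and C1 still carries the bromine.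

At the saddle point the reacting atoms form a ring of six atoms, and the arrangement is exo. That saddle point and the minima on both sides were optimised at B3LYP-D3(BJ)/def2-SVP, and each further level is a single point on those geometries. How high is the barrier at the geometry's own level? What do the other levels give for this same saddle point? And how large is each shift?

What follows is electronic energy at B3LYP-D3(BJ)/def2-SVP in the gas phase wherever nothing else is named, with each barrier counted from the separated molecules. On that footing the calculation arrives at a barrier of 9.6 kcal/mol in electronic energy above the separated molecules at B3LYP-D3(BJ)/def2-SVP in the gas phase. A first single point yields a barrier of 7.6 kcal/mol in electronic energy above the separated molecules at PBE0-D3(BJ)/def2-SVP//B3LYP-D3(BJ)/def2-SVP in the gas phase. The second brings a barrier of 14.1 kcal/mol in electronic energy above the separated molecules at ωB97X-D/def2-SVP//B3LYP-D3(BJ)/def2-SVP in the gas phase. The third comes to a barrier of 12.4 kcal/mol in electronic energy above the separated molecules at M06-2X/6-31G(d)//B3LYP-D3(BJ)/def2-SVP in the gas phase.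

Now the two ends of the step. For the conversion of the two starting molecules into the product, the optimised structures give a reaction energy of -37.9 kcal/mol in electronic energy between the separate, relaxed molecules of the two sides at B3LYP-D3(BJ)/def2-SVP in the gas phase. The single points, taken in the same sequence, begin with a reaction energy of -46.9 kcal/mol in electronic energy between the separate, relaxed molecules of the two sides at PBE0-D3(BJ)/def2-SVP//B3LYP-D3(BJ)/def2-SVP in the gas phase. Next comes a reaction energy of -45.0 kcal/mol in electronic energy between the separate, relaxed molecules of the two sides at ωB97X-D/def2-SVP//B3LYP-D3(BJ)/def2-SVP in the gas phase. The sequence closes with a reaction energy of -43.6 kcal/mol in electronic energy between the separate, relaxed molecules of the two sides at M06-2X/6-31G(d)//B3LYP-D3(BJ)/def2-SVP in the gas phase.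

What separates each barrier from the one on the geometry's own level? In electronic energy in the gas phase, the change from B3LYP-D3(BJ)/def2-SVP to PBE0-D3(BJ)/def2-SVP//B3LYP-D3(BJ)/def2-SVP lowers the barrier, counted from the separated molecules, by 2.0 kcal/mol. Next, in electronic energy in the gas phase, the change from B3LYP-D3(BJ)/def2-SVP to ωB97X-D/def2-SVP//B3LYP-D3(BJ)/def2-SVP raises the barrier, counted from the separated molecules, by 4.5 kcal/mol. Finally, in electronic energy in the gas phase, the change from B3LYP-D3(BJ)/def2-SVP to M06-2X/6-31G(d)//B3LYP-D3(BJ)/def2-SVP raises the barrier, counted from the separated molecules, by 2.8 kcal/mol.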